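Which bonds have to be made and broken in `C1CC1[N+:6](=[CH2:8])[O-:2].C[C:7]#[C:3]C=O>>C[C:7]1=[C:3](C=O)[CH2:8][N:6](C2CC2)[O:2]1`, and what margin do I keep on a further step of the same class?

As drawn, from left to right, this step is a 1,3-dipolar cycloaddition of a nitrone to an alkyne. Two bonds have to be made, C8-C3 and O2-C7, and no bond between two atoms is broken outright. C8-N6 drops to a single bond, and C3-C7 drops to a double bond. Take the left side of the arrow. The nitrone `[CH2:8]=[N+:6]([O-:2])C1CC1` has a nitrogen, N6, with a formal positive charge. O2 on that nitrogen carries a formal negative charge, C8 is a methylene end double-bonded to N6, and a cyclopropyl ring is the third group on N6. The alkyne `C[C:7]#[C:3]C=O` has C7 and C3 as its two triple-bonded carbons: C7 bears a methyl group and C3 an aldehyde group. The right side is one molecule, `C[C:7]1=[C:3](C=O)[CH2:8][N:6](C2CC2)[O:2]1`. It holds a five-membered ring of O2, N6, C8, C3 and C7, and it has no formal charges. In that ring C8 lies between N6 and C3, and C7 lies between O2 and C3.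

One set of geometries, optimised at B3LYP-D3(BJ)/def2-SVP, serves both levels; a reaction energy is the difference between the separate, relaxed molecules of the two sides; all energies are electronic energies in the gas phase. The reaction energy of this step is -57.1 kcal/mol at M06-2X/def2-TZVP, -60.2 kcal/mol at ωB97M-V/def2-TZVP; that is a shift of -3.1 kcal/mol. For this class (416 counted steps), the shift has a median of -2.8 kcal/mol, eight of ten from -3.7 kcal/mol to -1.9 kcal/mol; this step is among those counted and lies inside that span. With a further step of this class in hand, its reaction energy at M06-2X/def2-TZVP less 2.8 kcal/mol stands for the one at ωB97M-V/def2-TZVP; 0.9 kcal/mol is the margin (how far that span reaches from its median); such a margin covers the move from one level to the other and says nothing of the error left at the second. Worked on this step, -57.1 kcal/mol less 2.8 kcal/mol makes -59.9 kcal/mol; the calculation at ωB97M-V/def2-TZVP has -60.2 kcal/mol, 0.3 kcal/mol away, inside the margin.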